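`F/[CH:9]=[CH:8]/[CH:6]=[CH2:1].CNC(=O)[CH:2]=[CH2:3]>>CNC(=O)[C@H:2]1[C@@H:9](F)[CH:8]=[CH:6][CH2:1][CH2:3]1`

`FC(F)(F)/[CH:9]=[CH:8]/[CH:6]=[CH2:1].CNC(=O)[CH:2]=[CH2:3]>>CNC(=O)[C@H:2]1[C@@H:9](C(F)(F)F)[CH:8]=[CH:6][CH2:1][CH2:3]1`

One class holds both reactions shown: taken from left to right as drawn, either one is a Diels-Alder reaction.

The single change between the two structures is the group on C9: a fluorine atom in the fluoro member, a trifluoromethyl group in the trifluoromethyl member. On the left-hand side of each reaction stand two separate molecules. One is an open chain of four carbons, C1, C6, C8 and C9, with double bonds C1-C6 and C8-C9 and the changed group on its end atom C9. The other is an amide whose double bond C3-C2 carries a methylcarbamoyl group on C2. On the right-hand side stands one molecule, with a ring of six carbons in the sequence C1, C6, C8, C9, C2, C3. It has two bonds that the left-hand side lacks, C1-C3 and C9-C2, each joining the chain to the amide. C1-C6, C8-C9 and C3-C2 each drop to a single bond, and C6-C8 rises to a double bond. The changed group stands on C9 on either side, directly on an atom whose bonds change. On the right-hand side C9 is bonded to C2, the ring atom bearing the methylcarbamoyl group.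

Neither the kind of energy nor the medium changes: each number is an electronic reaction energy in the gas phase; either member's reaction energy is a difference between the separate, relaxed molecules of the two sides: right-hand side less left-hand side; lower means further towards the negative; at 1.0 kcal/mol or less apart, two reaction energies are too close to call; at neither level is a structure relaxed again: reactants and products stand as optimised at B3LYP-D3(BJ)/def2-SVP.

The fluoro member's reaction energy at B3LYP-D3(BJ)/def2-SVP amounts to -48.7 kcal/mol, the trifluoromethyl member's to -47.1 kcal/mol; the fluoro member's reaction energy is the lower of the two, by 1.6 kcal/mol.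

At B3LYP-D3(BJ)/def2-TZVP the fluoro member shows a reaction energy of -39.8 kcal/mol, the trifluoromethyl member one of -36.1 kcal/mol, so that the fluoro member lies 3.7 kcal/mol lower.

The difference, the trifluoromethyl member's reaction energy less the fluoro member's, is itself a reaction energy: that of a formal exchange, the trifluoromethyl member's reaction run forwards and the fluoro member's run backwards.

As the level changes, the fluoro member's reaction energy shifts by +8.9 kcal/mol, the trifluoromethyl member's by +11.0 kcal/mol; the difference between the two changes by 2.1 kcal/mol, from +1.6 kcal/mol to +3.7 kcal/mol.

The count for this class covers 3,580 pairs built from 3,825 reactions: by size, reaction energies shift by 7.7 kcal/mol in the median and differences change by 0.4 kcal/mol; eight in ten differences change by no more than 0.9 kcal/mol; a lower member can be named at B3LYP-D3(BJ)/def2-SVP in 2,304 pairs: at B3LYP-D3(BJ)/def2-TZVP the same member is lower in 2,049, the other in 27, and the call is too close in 228; this pair is part of that count.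

If a further pair from the class is to be judged, the difference at B3LYP-D3(BJ)/def2-TZVP can be put equal to the one at B3LYP-D3(BJ)/def2-SVP, a rule that is off by 0.9 kcal/mol or less eight times out of ten; in 2,049 of the 2,304 ranked pairs the lower member stays the same; for a single reaction energy the median shift is 7.7 kcal/mol, two times the difference's 0.4 kcal/mol or more; whether either level is right in itself, these counts do not say.

In this pair the difference changes by 2.1 kcal/mol, outside the rule's 0.9 kcal/mol; the ranking is the same both times: the fluoro member lies lower at B3LYP-D3(BJ)/def2-SVP and at B3LYP-D3(BJ)/def2-TZVP.

How often such an estimate holds was counted on some computed cases of the class; for further cases it may hold less often.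

On the same geometries the more reliable ωB97M-V/def2-TZVP gives reaction energies of -48.6 kcal/mol for the fluoro member and -46.1 kcal/mol for the trifluoromethyl member.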